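Groups round the reacting atoms, read off the drawing: `[CH:4]#[N+:9][CH2-:2].C/[CH:8]=[CH:5]/Sc1ccccc1>>C[C@H:8]1[CH2:2][N:9]=[CH:4][C@@H:5]1Sc1ccccc1`. The step drawn here, read from left to right, is a 1,3-dipolar cycloaddition of a nitrile ylide to an alkene.

In the ylide `[CH:4]#[N+:9][CH2-:2]`, C4 is the triple-bonded end carbon and carries one hydrogen, N9 stands in the middle with the formal plus charge, and C2 is a methylene end with the formal minus charge. In the alkene `C/[CH:8]=[CH:5]/Sc1ccccc1`, drawn trans, C8 carries a methyl group and one hydrogen, while C5 carries one hydrogen and a phenylthio group, joined through its sulfur. The pairing of the ends is fixed by the product `C[C@H:8]1[CH2:2][N:9]=[CH:4][C@@H:5]1Sc1ccccc1`: the sulfur-bearing C5 bonds to C4, and the methyl-bearing C8 bonds to the methylene end C2. C4-C5 forms. C2-C8 forms. C5-C8 drops to a single bond. The triple bond of the ylide is a double bond in the product, and the formal charges are gone. The product is a five-membered ring of four carbons and one nitrogen, with two stereocentres as drawn.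

The level is B3LYP-D3(BJ)/def2-SVP throughout, and the kind of energy is electronic; every barrier is taken from the separated molecules; the geometries are those optimised in the gas phase, and a solvent model enters by single-point energies on them. For this step a barrier of 5.0 kcal/mol in the gas phase stands beside one of 5.8 kcal/mol in a conductor-like polarizable continuum model of toluene: the change of medium shifts the barrier by +0.8 kcal/mol. Looking at all 166 counted steps of this class, this change of medium moves the barrier by +1.0 kcal/mol in the median; +0.5 kcal/mol to +1.5 kcal/mol covers eight of ten steps; this step belongs to those counted and lies within that span. Turning to a further step of this class, its barrier in the gas phase plus 1.0 kcal/mol stands for the one in the conductor-like model of toluene; the margin on that is 0.5 kcal/mol, the span's greatest distance from the median; the margin is on the shift alone, not on how true the continuum model is. Carried out on this step, the rule gives 5.0 kcal/mol plus 1.0 kcal/mol, that is 6.0 kcal/mol, and the calculation in the conductor-like model of toluene has 5.8 kcal/mol; the gap, 0.2 kcal/mol, lies inside the margin; without the 1.0 kcal/mol of the rule the gap is 0.8 kcal/mol.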